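Which bonds have to be made and broken in `C=CC[N+:9](=[CH2:7])[O-:1].COC(=O)[CH:5]=[CH2:6]>>C=CC[N:9]1[CH2:7][C@H:5](C(=O)OC)[CH2:6][O:1]1`? C7-C5 and O1-C6 are the two new bonds, and each one joins the two molecules. C7-N9 drops to a single bond, and C5-C6 drops to a single bond. Nothing gets cut outright. The drawing shows no change in N9-O1: it is a single line on both sides, with the formal charges gone from its two atoms in the product. Two molecules go in and one comes out.

The step drawn here, read from left to right, is a 1,3-dipolar cycloaddition of a nitrone to an alkene.

Now the partners, atom by atom. In the nitrone `C=CC[N+:9](=[CH2:7])[O-:1]`, N9 carries the formal plus charge and O1 the formal minus charge. N9 has three neighbours: O1, C7 and the methylene carbon of the allyl group. C7 is a bare methylene end, double-bonded to N9, with two hydrogens and no substituent. So both reacting ends of the nitrone, C7 and O1, hang on N9. The double bond of the allyl group is drawn unchanged in the product and stays out of the list of reacting bonds.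

The alkene `COC(=O)[CH:5]=[CH2:6]` is methyl acrylate. C6 is its methylene end, with two hydrogens and no substituent. C5 has one hydrogen and carries the methyl ester group, with the carbonyl carbon bonded directly to C5.

Next, the product `C=CC[N:9]1[CH2:7][C@H:5](C(=O)OC)[CH2:6][O:1]1`, read with those ends in mind. O1 is bonded to C6, the unsubstituted end of the alkene. C7 is bonded to C5, the carbon with the ester group. Walking round from N9 goes through C7, C5, C6 and O1 and back to N9, so the product has a five-membered ring with nitrogen and oxygen as neighbours. The allyl group is still on N9, and the methyl ester group is still on C5. C7 and C6 are both ring methylene carbons now. C5 is drawn as a stereocentre, and the product carries no formal charges.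

At the saddle point the reacting atoms N9, C7, C5, C6 and O1 form a ring of five atoms, and the shape is endo, with the ester carbonyl group s-cis to the reacting C5-C6 double bond.

A bond's progress is the share made of its change in Wiberg bond order from end to end of the path; the energies, electronic, in the gas phase, at B3LYP-D3(BJ)/def2-SVP, count from the complex of the two partners.

9.6 kcal/mol is the barrier, -20.5 kcal/mol the reaction energy.

The saddle point has C7-C5 at 2.23 Å (bond order 0.34) and O1-C6 at 1.94 Å (bond order 0.46).

At the saddle point the two forming bonds have come 40% of their way on the mean; its class, 415 steps computed alike, has a median of 39%, with eight of ten from 30% to 42%: this step lies inside that span.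

Halved at the median of their reaction energies, -20.9 kcal/mol, these steps show a median of 37% at the saddle points of the more downhill half and of 41% in the other half: in this class the bonds have come less far at the saddle points of the more downhill steps; this step is of the less downhill half.

Its class beside two others computed alike, in the order of their median reaction energies; each gives that median and the median of how far the bonds have come at the saddle points: 166 steps of the kind a 1,3-dipolar cycloaddition of a nitrile ylide to an alkene: -61.9 kcal/mol, 23%; this step's own class, 415 steps: -20.9 kcal/mol, 39%; 34 steps of the kind a Nazarov cyclisation: -2.8 kcal/mol, 45%.

Eight of ten or more of the steps of this step's class keep within 9 points of its median; allow for as much on a next step of the class; less far the more downhill that next step is. At the more reliable ωB97M-V/def2-TZVP the median reaction energy for the 1,3-dipolar cycloaddition of a nitrile ylide to an alkene would be about -70 kcal/mol in place of -61.9 kcal/mol.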